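Look at the bonds that have to be made in `N#Cc1ccc([N:8]=[N+:1]=[N-:9])cc1.CCO[C:7]#[CH:5]>>CCO[c:7]1[n:8](-c2ccc(C#N)cc2)[n:1][n:9][cH:5]1`: N8-C7 forms and N9-C5 forms. Which atoms are these? N8 is the azide nitrogen that carries the cyanophenyl ring, and N9 is the terminal nitrogen of the chain N8, N1, N9. C7 is the alkyne carbon that carries the ethoxy group, and C5 is the alkyne carbon that carries hydrogen. Does any bond break as drawn? No: N8 stays linked to N1, N1 to N9, and C7 to C5, and the product carries a five-membered ring closed by the two new bonds. The step drawn here, read from left to right, is a 1,3-dipolar cycloaddition of an azide to an alkyne.

Now to the calculation, and structures come before energies. The saddle point and the minima on both sides were optimised at B3LYP-D3(BJ)/def2-SVP, and at the saddle point the reacting atoms form a ring of five atoms. Every other level you meet today is a single point on those structures. That leaves three questions for you. How high is the barrier at the geometry's own level? What does the dispersion term contribute to it? What number does a different level give for this same saddle point? Unless the sentence names something else, read every energy as electronic energy at B3LYP-D3(BJ)/def2-SVP in the gas phase and every barrier as measured from the separated molecules.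

Begin with the saddle point as optimised: the calculation gives a barrier of 11.5 kcal/mol above the separated molecules, in electronic energy at B3LYP-D3(BJ)/def2-SVP in the gas phase. And the whole step? It comes with a reaction energy that comes to -76.7 kcal/mol between the separate, relaxed molecules of the two sides, in electronic energy at B3LYP-D3(BJ)/def2-SVP in the gas phase.

Now take B3LYP/def2-SVP, the same structures with the dispersion term left out. What do you get? You get a barrier of 16.9 kcal/mol above the separated molecules, in electronic energy at B3LYP/def2-SVP//B3LYP-D3(BJ)/def2-SVP in the gas phase. The whole step comes with a reaction energy that comes to -70.9 kcal/mol between the separate, relaxed molecules of the two sides, in electronic energy at B3LYP/def2-SVP//B3LYP-D3(BJ)/def2-SVP in the gas phase. At B3LYP-D3(BJ)/def2-SVP, in electronic energy, the D3(BJ) dispersion term lowers the barrier, counted from the separated molecules, by 5.4 kcal/mol.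

One level remains, once more a single point on the optimised structures. How high is the saddle point here? This single point yields a barrier of 17.8 kcal/mol above the separated molecules, in electronic energy at ωB97M-V/def2-TZVP//B3LYP-D3(BJ)/def2-SVP in the gas phase. For the whole step you have a reaction energy that comes to -77.3 kcal/mol between the separate, relaxed molecules of the two sides, in electronic energy at ωB97M-V/def2-TZVP//B3LYP-D3(BJ)/def2-SVP in the gas phase. Set against B3LYP-D3(BJ)/def2-SVP, ωB97M-V/def2-TZVP//B3LYP-D3(BJ)/def2-SVP raises the barrier, counted from the separated molecules, by 6.3 kcal/mol; both barriers are in electronic energy in the gas phase.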